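On seeing `O=[N+]([O-])c1ccc([S-:7])cc1.C1CC1[CH2:8][Br:1]>>O=[N+]([O-])c1ccc([S:7][CH2:8]C2CC2)cc1.[Br-:1]`, the forecaster thought of S7 attacking C8 from the side opposite Br1, with C8-Br1 breaking in the same motion. The step drawn here, read from left to right, is a bimolecular nucleophilic substitution of an alkyl halide by an anion. Partner A is `O=[N+]([O-])c1ccc([S-:7])cc1`, which bears S7, and partner B is `[Br:1][CH2:8]C1CC1`, which bears Br1 and C8.

Partner A has a nitro group para to the sulfur on its benzene ring. Partner B is a three-membered carbon ring with a bromomethyl arm. In the drawing, C8 is a methylene joined to that ring and to Br1. S7-C8 must form and C8-Br1 must break.

The forecaster reasoned that a soft, polarizable sulfur should attack an alkyl bromide with relative ease. It argued that the nitro group should draw density out of the ring and away from S7. That should make this anion a weaker nucleophile than an unsubstituted arylthiolate, and the forecaster expected the barrier to sit above that of a plain alkylthiolate. The forecaster judged that the cyclopropyl ring should keep clear of the backside of C8. It thought the ring could also donate some density into the carbon as it turns trigonal. The forecaster assumed that the anion would start out well solvated, and it reasoned that the barrier from the complex would carry the cost of losing that solvation as the charge spread over carbon and bromide. From all this the forecaster inferred one figure for the barrier. For the saddle point the forecaster pictured a fairly symmetric structure in bond order, with C8-Br1 stretched and S7-C8 still long. It assigned a length to each of these two bonds, and it expected the transition state to be central.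

Now the optimised structures, beginning with the bond that must break. Partner B starts out with C8-Br1 measuring 2.01 Å at the reactant end of the path. The optimised saddle point has C8-Br1 measuring 2.61 Å at the transition state. For this bond, the forecast of 2.48 Å for C8-Br1 came out 0.13 Å too short, which counts as a hit.

Turning to the bond that must form, the product carries S7-C8 measuring 1.83 Å at the product end of the path. The saddle point itself has S7-C8 measuring 2.81 Å at the transition state. The forecast of 2.52 Å for S7-C8 came out 0.29 Å too short.

The next question is how much of each bond is there at that point. The bond orders are of Wiberg's kind, in the IAO basis and the charges are IAO charges, at B3LYP-D3(BJ)/ma-def2-SVP (with p functions on hydrogen). The saddle point holds S7-C8 with a bond order of 0.24 at the transition state, beside C8-Br1 with a bond order of 0.39. S7-C8 has covered 24% of the way to its product bond order, and C8-Br1 has covered 59% of the way to its product bond order. The saddle point is less symmetric in bond order than the forecaster pictured. The two forming and breaking bonds have made 41% of their change in bond order on average. The calculation adds a synchronicity of 0.59 at the transition state. At the transition state, C8-Br1 is further along than S7-C8, and along the path the bonds change in one stage. On the overall look of that structure, the blind forecast that the transition state would be central holds: the saddle point is central.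

The three reacting atoms can also be followed by their charges. The sulfur atom shows a charge of -0.56 e on S7 at the reactant end of the path and a charge of -0.43 e on S7 at the transition state. The carbon between the two groups has a charge of -0.23 e on C8 at the reactant end of the path and a charge of -0.10 e on C8 at the transition state. The bromine carries a charge of -0.17 e on Br1 at the reactant end of the path and a charge of -0.68 e on Br1 at the transition state.

What remains is the price of reaching that structure. The setting, unless another is named: free energy (harmonic, 1 atm), ωB97M-V/def2-TZVP//B3LYP-D3(BJ)/ma-def2-SVP (with p functions on hydrogen), a conductor-like polarizable continuum model of acetonitrile, with a barrier measured from the complex of the two partners; the geometries were optimised in that medium too. Reshaping the partners is one part of the price, and the electronic distortion energy of partner B at B3LYP-D3(BJ)/ma-def2-SVP (with p functions on hydrogen) in a conductor-like polarizable continuum model of acetonitrile, 15.0 kcal/mol, is larger than that of partner A, 0.1 kcal/mol. The 0.1 kcal/mol of electronic energy to distort partner A, the 15.0 kcal/mol of electronic energy to distort partner B and the electronic interaction energy of -9.0 kcal/mol between them add up to the barrier of 6.1 kcal/mol in electronic energy above the separated molecules at B3LYP-D3(BJ)/ma-def2-SVP (with p functions on hydrogen) in a conductor-like polarizable continuum model of acetonitrile. Across the whole step, the calculation has a reaction energy that comes to -23.7 kcal/mol in free energy (harmonic, 1 atm) between the minima at the two ends of the path at ωB97M-V/def2-TZVP//B3LYP-D3(BJ)/ma-def2-SVP (with p functions on hydrogen) in a conductor-like polarizable continuum model of acetonitrile. To get there, the step has to clear a 17.5 kcal/mol barrier in free energy (harmonic, 1 atm) above the complex of the two partners at ωB97M-V/def2-TZVP//B3LYP-D3(BJ)/ma-def2-SVP (with p functions on hydrogen) in a conductor-like polarizable continuum model of acetonitrile. The blind forecast of 19.5 kcal/mol for the barrier in free energy (harmonic, 1 atm) above the complex of the two partners at ωB97M-V/def2-TZVP//B3LYP-D3(BJ)/ma-def2-SVP (with p functions on hydrogen) in a conductor-like polarizable continuum model of acetonitrile came out 2.0 kcal/mol too high, which counts as a hit.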